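The bonds to be made and broken carry their atom labels in the reaction `C[N-:4][N+:7]#[C:1]C(F)(F)F.C1C[C:3](=[O:2])CCO1>>C[N:4]1[N:7]=[C:1](C(F)(F)F)[O:2][C:3]12CCOCC2`. The step drawn here, read from left to right, is a 1,3-dipolar cycloaddition of a nitrile imine to a carbonyl group. The nitrile imine `C[N-:4][N+:7]#[C:1]C(F)(F)F` is an open chain with three reacting atoms, N4, N7 and C1. N4 bears a methyl group and the formal negative charge. N7 bears the formal positive charge and has no substituent beyond its two neighbours, joined to N4 by a single bond and to C1 by a triple bond. C1 bears a trifluoromethyl group. The partner `[O:2]=[C:3]1CCOCC1` is a ketone built on a six-membered ring of five carbons and one oxygen. Its carbonyl carbon C3 is double-bonded to O2 and carries no hydrogen, and on each side a chain of two methylene groups links C3 to the ring oxygen. Two bonds form, each joining an end of the nitrile imine to an atom of the carbonyl group: C1-O2 is a new bond from the carbon end to the carbonyl oxygen, and N4-C3 is a new bond from the nitrogen end to the carbonyl carbon. No bond breaks as drawn. C1-N7 is drawn triple in the reactant and double in the product, and O2-C3 drops to a single bond. The product `C[N:4]1[N:7]=[C:1](C(F)(F)F)[O:2][C:3]12CCOCC2` is neutral and has a new five-membered ring of N4, N7, C1, O2 and C3, in which C1 bears the trifluoromethyl group, N4 keeps its methyl group, and C3 is a spiro centre shared with the six-membered ring. In this class two molecules meet at the saddle point; level, geometries and harmonic frequencies: B3LYP-D3(BJ)/def2-SVP, gas phase; both barriers count from the separated molecules. Added here is the change in zero-point energy, the energy that a molecule's vibrations keep even at absolute zero. The barrier goes from 5.1 kcal/mol in electronic energy to 5.9 kcal/mol with zero-point energy: by +0.8 kcal/mol. 39 reactions of the class are counted: their median correction is +1.4 kcal/mol, and four of five run from +0.8 kcal/mol to +1.9 kcal/mol. Among these reactions a correction of +1.4 kcal/mol brought the electronic barrier to the one with zero-point energy, within a margin of 0.6 kcal/mol, in at least four cases in five. For this reaction the sum is 6.5 kcal/mol, the computed barrier 5.9 kcal/mol: a gap of 0.6 kcal/mol, inside the margin.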